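`C[C:7](C)=[NH+:8][C-:5](C)N.C[CH3:2]`

Nothing is taken on trust here, so begin with what the drawing itself shows: the ring of five atoms in which the bonds change. Going round it, the atoms are C5, N8, C7, H2 and C2. Three of them, C5, N8 and C7, belong to `C[C:7](C)=[NH+:8][C-:5](C)N`, where C5 carries the formal negative charge and an amino group, N8 the formal positive charge, and C7 two methyl groups. The other two, C2 and H2, come from ethane, `C[CH3:2]`. The product is `C[CH:7](C)[NH:8][C:5](C)(N)[CH2:2]C`.

What has to happen can be read from these structures. C2-H2 breaks. C7-H2 forms, and H2 ends on the carbon with the two methyl groups. C5-C2 forms, and the ethyl group ends on the carbon that bears the amino group. C7-N8, drawn double in the reactant, drops to a single bond.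

The drawing leaves several things open. Does H2 leave C2 while it binds to C7, or are these separate events? Where on the path does the top lie, and how high is it? What does C5-C2 look like once H2 has arrived at C7? Each of these needs a number, and a number needs its terms. For the energies, the level is B3LYP-D3(BJ)/def2-SVP in the gas phase and the energies are given in electronic energy, unless something else is named; a barrier is counted from the complex of the two partners. For the bonds, bond orders are Wiberg bond orders in the IAO basis and charges are IAO charges.

Take the hydrogen to begin with, an atom that gives up a partner and takes another. On its two bonds the calculation is plain: along the path C2-H2 and C7-H2 change together.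

Next, the location of the top. In the computed path the transition state comes at 34% of the stretch of the path in which the bonds change. How high is it? The climb to that point comes out as a barrier of 31.0 kcal/mol in electronic energy above the complex of the two partners at B3LYP-D3(BJ)/def2-SVP in the gas phase. A sceptic asks for a second opinion on the same geometry, and it is a barrier of 30.7 kcal/mol in electronic energy above the complex of the two partners at ωB97M-V/def2-TZVP//B3LYP-D3(BJ)/def2-SVP in the gas phase.

Beyond the top, the thing to look at is the pair C5 and C2, along with the distance of H2 from each of its two carbons. The computed path has a point for that: at 51% of the stretch of the path in which the bonds change the electronic energy at B3LYP-D3(BJ)/def2-SVP in the gas phase is 19.7 kcal/mol above the complex of the two partners, with C5-C2 at 2.51 Å (bond order 0.48), C7-H2 at 1.11 Å (0.83), C2-H2 at 1.88 Å (0.10).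

What remains is the product end of the stretch. There the question is how long the carbon-carbon contact still is, what bond order it carries, and where the energy stands against the starting complex. The calculation closes the path like this: at 100% of that stretch the energy is -16.5 kcal/mol, with C5-C2 at 1.89 Å (bond order 0.83), C7-H2 at 1.09 Å (0.91), C2-H2 at 2.17 Å (0.01).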